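The question, for the step `C[C:5](=[O:1])/[C:6](O)=[CH:7]/N>>C[C:5]1=[C:6](O)[C@@H:7](N)[O:1]1`: which bonds between the labelled atoms have to be made and broken, C7-O1, C6-C7, C6-C5 and C5-O1, and what does the barrier of the step come to?

The bonds that change in this step: a carbon-oxygen bond forms, a carbon-carbon single bond becomes a double bond, a carbon-carbon double bond becomes a single bond and a carbon-oxygen double bond becomes a single bond; the members of its class, steps that start from one molecule, drawn from a public data set and recomputed here, share this pattern. Of a structure only the changing bonds, and which of them have an atom in common, decide on membership; 9 non-hydrogen atoms is the largest member's size.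

The reactant is an open chain of four carbons with no ring. C5 is a ketone carbon: it carries the methyl group, the doubly bonded O1 and the bond to C6. C6 carries a hydroxyl group and is doubly bonded to C7, and C7 carries an amino group and one hydrogen. Across the C6-C7 double bond the drawing places the amino group trans to C5, and neither molecule has a formal charge. O1 and C7 stand three bonds apart in the reactant, along the path through C5 and C6. In the step, C7-O1 forms, C6-C7 drops to a single bond, C6-C5 rises to a double bond and C5-O1 drops to a single bond. The product is an oxete, a four-membered ring of O1, C5, C6 and C7. In it C7 bears O1, C6, the amino group and one hydrogen, and is a stereocentre drawn with one configuration; C5 bears the methyl group and the ring oxygen O1.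

The geometries come from B3LYP-D3(BJ)/def2-SVP; the barriers, electronic energies in the gas phase, count from the minimum at the reactant end of the path. -1.6 kcal/mol: by so much this step's barrier moves from B3LYP-D3(BJ)/def2-SVP, 42.0 kcal/mol, to ωB97M-V/def2-TZVP, 40.4 kcal/mol. In its class, 123 steps computed alike, the same change comes to -2.1 kcal/mol in the median and to between -4.3 kcal/mol and -0.6 kcal/mol in eight of ten: this step lies inside that span. The class moves by -2.1 kcal/mol in the median, by less than its allowance; on a single step the median may help or not; the barrier at ωB97M-V/def2-TZVP of a next step computed alike is estimated by its barrier at B3LYP-D3(BJ)/def2-SVP with the class's median added, give or take 2.2 kcal/mol: of the steps counted, eight of ten or more bear that out. This step's own barriers, 42.0 kcal/mol at B3LYP-D3(BJ)/def2-SVP and 40.4 kcal/mol at ωB97M-V/def2-TZVP, differ by 1.6 kcal/mol; adding the median gives 39.9 kcal/mol and leaves 0.5 kcal/mol: within the allowance. This step belongs to the 123 steps counted.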